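In `CO[c:1]1[cH:5][cH:4]o[cH:3]1` a methoxy group sits on C1, next to the ring carbon C3, which is bonded to the ring oxygen. C4, the other carbon bonded to that oxygen, carries only hydrogen, as does C5. In `C[N:2]=[O:9]` a methyl group sits on N2, which is doubly bonded to O9. The product `CO[C:1]1=[CH:5][C@@H:4]2O[C@H:3]1[N:2](C)[O:9]2` shows what has to happen: C3-N2 forms and C4-O9 forms, C1-C5 rises to a double bond, and N2-O9 drops to a single bond. At the transition state the reacting atoms form a ring of six atoms, and its shape is exo. How high does this one saddle point lie, and how does the answer depend on the kind of energy and on the point from which the count begins? A convention comes before any energy: the level is ωB97M-V/def2-TZVP//B3LYP-D3(BJ)/def2-SVP in the gas phase and the energies are given in electronic energy, unless something else is named; a barrier is counted from the separated molecules. Under this convention the calculation finds an 18.6 kcal/mol barrier in electronic energy above the separated molecules at ωB97M-V/def2-TZVP//B3LYP-D3(BJ)/def2-SVP in the gas phase. Zero-point energy is the vibrational energy that a molecule keeps even in its lowest vibrational state. With this term included, the saddle point stands at a 20.5 kcal/mol barrier in electronic energy with zero-point energy above the separated molecules at ωB97M-V/def2-TZVP//B3LYP-D3(BJ)/def2-SVP in the gas phase. The next kind of energy yields a 19.6 kcal/mol barrier in enthalpy above the separated molecules at ωB97M-V/def2-TZVP//B3LYP-D3(BJ)/def2-SVP in the gas phase. What does the free energy make of the same climb? The computed value is a 33.3 kcal/mol barrier in free energy (harmonic, 1 atm) above the separated molecules at ωB97M-V/def2-TZVP//B3LYP-D3(BJ)/def2-SVP in the gas phase. A different treatment of the low modes leads to a 33.5 kcal/mol barrier in free energy (low modes after Grimme, 1 atm) above the separated molecules at ωB97M-V/def2-TZVP//B3LYP-D3(BJ)/def2-SVP in the gas phase. The standard state is the remaining choice within the free energy, and with the harmonic treatment the result is a 31.4 kcal/mol barrier in free energy (harmonic, 1 M) above the separated molecules at ωB97M-V/def2-TZVP//B3LYP-D3(BJ)/def2-SVP in the gas phase. Both changes combined produce a 31.6 kcal/mol barrier in free energy (low modes after Grimme, 1 M) above the separated molecules at ωB97M-V/def2-TZVP//B3LYP-D3(BJ)/def2-SVP in the gas phase. So much for the kind of energy; from where is the barrier counted? With two partners there is a second starting point. Counting from it, the optimised structures give a 20.0 kcal/mol barrier in electronic energy above the complex of the two partners at ωB97M-V/def2-TZVP//B3LYP-D3(BJ)/def2-SVP in the gas phase. The free-energy counterpart is a 24.6 kcal/mol barrier in free energy (harmonic, 1 M) above the complex of the two partners at ωB97M-V/def2-TZVP//B3LYP-D3(BJ)/def2-SVP in the gas phase. How far apart do the two zeros lie at the level of the geometries? There, counted from the complex of the two partners the barrier in electronic energy at B3LYP-D3(BJ)/def2-SVP in the gas phase is 3.6 kcal/mol higher than counted from the separated molecules. One caution: in a basis of this size each partner borrows the other's basis functions once the two are close, which lowers the complex and the transition state by a few kcal/mol against the separated molecules (basis-set superposition).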